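The forecaster thought straight away of two ketenes and of which end of each would reach for the other. The step as drawn, for later me: `FC=[C:6]=[O:9].O=[C:5]=[CH:1]C(F)(F)F>>O=[C:5]1[O:9]/[C:6](=C/F)[C@@H:1]1C(F)(F)F`. The step drawn here, read from left to right, is a [2+2] cycloaddition of two ketenes to a 4-alkylidene beta-lactone (the diketene type). Partner A is `[O:9]=[C:6]=CF`, which bears C6 and O9, and partner B is `O=[C:5]=[CH:1]C(F)(F)F`, which bears C1 and C5.

Reading the drawing slowly. In partner A, C6 is the central carbon of the ketene, with O9 on one side and the carbon bearing the fluorine on the other. In partner B, C5 is the central carbon, and C1 carries the trifluoromethyl group and a hydrogen. The drawn product has a four-membered ring. Going round that ring one meets C1, C5, O9 and C6. C5 keeps its carbonyl oxygen outside the ring, C6 keeps an exocyclic double bond to the fluorinated carbon, and C1 is now a stereocentre. So C1-C6 forms, C5-O9 forms, and C1-C5 and C6-O9 each drop to a single bond.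

The forecaster reasoned that C1 would attack C6, while C5 would close onto O9. It argued that C6 would be the electrophilic site and that C1 would carry the nucleophilic character. The forecaster expected the carbon-carbon bond to do the real work, and it expected the carbon-oxygen bond to close only once charge had built up on O9. The fluorine on partner A should sharpen the electrophilicity of C6, and it should also stabilize the negative charge developing on O9. The trifluoromethyl group was thought to drain electron density from C1 and to raise the barrier. The forecaster reasoned that two molecules combining into one would add a large entropy term to the free-energy barrier. It judged these effects together to arrive at its figure for the barrier. The forecaster pictured the carbon-carbon bond as already advanced at the saddle point, and it pictured the carbon-oxygen bond as clearly longer. It concluded that averaging the two bonds would put the transition state in the middle of the path.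

Now the calculation. Bookkeeping for all the energies below: barriers are counted from the separated molecules; unless something else is named they are given in free energy (harmonic, 1 atm), in the gas phase, at ωB97M-V/def2-TZVP//B3LYP-D3(BJ)/def2-SVP. Over the whole step the calculation has a -19.5 kcal/mol reaction energy in free energy (harmonic, 1 atm) between the separate, relaxed molecules of the two sides at ωB97M-V/def2-TZVP//B3LYP-D3(BJ)/def2-SVP in the gas phase. A look at the medium comes next. Going from the gas phase to the SMD (solvation model based on density) continuum model of toluene at B3LYP-D3(BJ)/def2-SVP, in electronic energy, lowers the barrier, counted from the separated molecules, by 1.5 kcal/mol. Going from the gas phase to the SMD (solvation model based on density) continuum model of acetonitrile at B3LYP-D3(BJ)/def2-SVP, in electronic energy, lowers the barrier, counted from the separated molecules, by 3.7 kcal/mol. How high is the climb, then, across the methods? Here, keeping the structures of the saddle point and of the minima on both sides as B3LYP-D3(BJ)/def2-SVP gave them, the barrier in free energy (harmonic, 1 atm) above the separated molecules in the gas phase is 29.4 kcal/mol at B3LYP-D3(BJ)/def2-SVP, 32.0 kcal/mol at B3LYP/6-31G(d), 33.1 kcal/mol at B3LYP-D3(BJ)/def2-TZVP, 26.6 kcal/mol at PBE0-D3(BJ)/def2-SVP and 32.5 kcal/mol at ωB97M-V/def2-TZVP. The blind forecast of 33.0 kcal/mol for the barrier in free energy (harmonic, 1 atm) above the separated molecules at ωB97M-V/def2-TZVP//B3LYP-D3(BJ)/def2-SVP in the gas phase lies 0.5 kcal/mol over the calculated value and counts as a hit.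

Now the geometry, one forming bond at a time. The calculation sets C1-C6 measuring 1.50 Å at the product end of the path beside C1-C6 measuring 1.74 Å at the transition state. The forecast of 2.05 Å for C1-C6 is 0.31 Å longer than the calculated value. For the carbon-oxygen bond the pair is C5-O9 measuring 1.39 Å at the product end of the path and C5-O9 measuring 2.44 Å at the transition state. The forecast of 2.55 Å for C5-O9 is 0.11 Å longer than the calculated value and counts as a hit. The structure on top of the path carries a single imaginary frequency of 336i cm-1. C1-C6 makes up 50% of the stretching of the two forming bonds in the imaginary mode, and C5-O9 makes up 50% of the stretching of the two forming bonds in the imaginary mode.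

Definitions for the electronic part: by bond order is meant the Wiberg bond order in the IAO basis, by charge the IAO charge, at B3LYP-D3(BJ)/def2-SVP. Frontier orbitals go in here. The gap from the HOMO of partner A to the LUMO of partner B at B3LYP-D3(BJ)/def2-SVP, 4.6 eV, is smaller than the gap from the HOMO of partner B to the LUMO of partner A at B3LYP-D3(BJ)/def2-SVP, 5.4 eV. Which partner hands charge to which? Partner B has given up 0.41 e of charge at the transition state, and partner A has taken up 0.41 e of charge at the transition state. Atom by atom, the pairs are worth keeping. Partner A has C6 with a charge of 0.39 e at the reactant end of the path and C6 with a charge of 0.25 e at the transition state. Its oxygen shows O9 with a charge of -0.25 e at the reactant end of the path and O9 with a charge of -0.51 e at the transition state. Partner B has C1 with a charge of -0.42 e at the reactant end of the path and C1 with a charge of -0.28 e at the transition state. Its central carbon shows C5 with a charge of 0.47 e at the reactant end of the path and C5 with a charge of 0.56 e at the transition state.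

How far have the bonds come? The two forming bonds show a bond order of 0.62 for C1-C6 and a bond order of 0.13 for C5-O9. The two bonds drawn double in the ketenes show a bond order of 1.22 for C1-C5 and a bond order of 1.50 for C6-O9. C1-C6 has covered 62% of the way to its product bond order, and C5-O9 has covered 13% of the way to its product bond order. Along the path C5-O9 lags behind C1-C6, and the path has a single stage. The two forming bonds have made 38% of their change in bond order on average at the transition state, and the step carries a synchronicity of 0.35 at the transition state. The blind forecast that the transition state would be central does not hold: this is an early transition state.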